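What can be read off the drawings before any energy is asked for? The dipole `COc1ccc([C:4]#[N+:9][O-:7])cc1` carries a methoxy-substituted aryl ring on C4, and nothing but N9 on its oxygen end O7. The alkene `C[C:5]1=[CH:2]C1` is a three-membered ring whose double bond joins C5, which bears a methyl group, and C2, which bears a hydrogen. The two ends of each partner are unlike, so there is a fork.

On one path, called methyl-bearing carbon at oxygen, C4-C2 forms and O7-C5 forms, giving `COc1ccc([C:4]2=[N:9][O:7][C@@:5]3(C)C[C@@H:2]23)cc1`. On the other, called methyl-bearing carbon at carbon, C4-C5 forms and O7-C2 forms, giving `COc1ccc(C2=NO[C@H]3C[C@@]23C)cc1`. In both the reacting atoms make a ring of five atoms at the transition state.

What would one say from the structures alone? The forecaster reasoned that the carbon end of the dipole, with its aryl group, needs room, while the oxygen end was thought to need little. Joining that carbon end to the methyl-bearing carbon would push aryl and methyl toward each other. The forecaster argued that the methyl group would also shift the alkene's orbital weight toward the hydrogen-bearing carbon, which should then pair with the carbon end of the dipole. The forecaster expected that the path with the methyl-bearing carbon at oxygen would have the lower barrier. The forecaster thought that the forming bonds would still be long at the saddle point, so the gap should stay moderate.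

Before any number, a convention is needed: energies are given in electronic energy at ωB97M-V/def2-TZVP//B3LYP-D3(BJ)/def2-SVP in the gas phase, unless something else is named, and a barrier is counted from the separated molecules. On the order of the two barriers, the blind forecast that the methyl-bearing carbon at oxygen path would have the lower barrier holds: the barrier in electronic energy above the separated molecules at ωB97M-V/def2-TZVP//B3LYP-D3(BJ)/def2-SVP in the gas phase on the methyl-bearing carbon at carbon path, 12.0 kcal/mol, is higher than that on the methyl-bearing carbon at oxygen path, 10.0 kcal/mol. How wide is the separation? In the calculation the barrier in electronic energy above the separated molecules at ωB97M-V/def2-TZVP//B3LYP-D3(BJ)/def2-SVP in the gas phase of the methyl-bearing carbon at oxygen path lies 2.0 kcal/mol below that of the methyl-bearing carbon at carbon path. The blind forecast of 2.5 kcal/mol for the gap by which the methyl-bearing carbon at oxygen path would lie below the other, both barriers taken in electronic energy above the separated molecules at ωB97M-V/def2-TZVP//B3LYP-D3(BJ)/def2-SVP in the gas phase, came out 0.5 kcal/mol too large, which counts as a hit. The computed verdict is that the methyl-bearing carbon at oxygen path is favoured over the methyl-bearing carbon at carbon path, of the paths computed.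

Does the order hang on the single-point level? At the level of the geometries, the barrier in electronic energy above the separated molecules at B3LYP-D3(BJ)/def2-SVP in the gas phase on the methyl-bearing carbon at carbon path, 7.9 kcal/mol, is higher than that on the methyl-bearing carbon at oxygen path, 6.0 kcal/mol. And where do the two paths end? For the products, the reaction energy in electronic energy between the separate, relaxed molecules of the two sides at ωB97M-V/def2-TZVP//B3LYP-D3(BJ)/def2-SVP in the gas phase on the methyl-bearing carbon at oxygen path, -74.8 kcal/mol, is lower than that on the methyl-bearing carbon at carbon path, -71.8 kcal/mol.

What sets the saddle points apart? One more definition is required: bond orders are Wiberg bond orders in the IAO basis, at B3LYP-D3(BJ)/def2-SVP. As to position on the path, the transition state is early in both paths. For the oxygen-side path the analysis finds that C4-C2 has covered 23% of the way to its product bond order at the transition state of the methyl-bearing carbon at oxygen path, and that O7-C5 has covered 17% of the way to its product bond order. For the rival, C4-C5 has covered 23% of the way to its product bond order at the transition state of the methyl-bearing carbon at carbon path and O7-C2 has covered 20% of the way to its product bond order; by the calculation's own criterion C4-C5 and O7-C2 are about equally far along at the transition state of the methyl-bearing carbon at carbon path. Do the averages differ? Side by side, the mean share of their change in bond order that the two forming bonds have made at the transition state of the methyl-bearing carbon at carbon path, 22%, and that at the transition state of the methyl-bearing carbon at oxygen path, 20%, are about the same. The remaining question is how evenly all the changing bonds move, and there the synchronicity at the transition state of the methyl-bearing carbon at carbon path, 0.94, is larger than that at the transition state of the methyl-bearing carbon at oxygen path, 0.85.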